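`[cH:7]1[cH:11][n:2][n:3][cH:5][n:4]1.COC[C:9](C(=O)OC)=[CH2:1]`

On C9 of the alkene sit an ester group and a methoxymethyl group, while its neighbour C1 is a bare methylene. The other partner is a six-membered ring with three nitrogen atoms. In that ring C5 stands between N3 and N4, and C11 stands between N2 and C7. Each of C5, C7 and C11 carries one hydrogen. The step as drawn is `[cH:7]1[cH:11][n:2][n:3][cH:5][n:4]1.COC[C:9](C(=O)OC)=[CH2:1]>>COC[C@:9]1(C(=O)OC)[C@@H:5]2[N:3]=[N:2][C@@H:11]([CH:7]=[N:4]2)[CH2:1]1`.

As drawn, from left to right, this step is a Diels-Alder reaction of an azine with an alkene.

Two bonds form, C11-C1 and C5-C9. C1-C9 drops to a single bond, and N2-N3 rises to a double bond. In the drawn product, C9 has four carbon neighbours. So much the drawing shows; what comes next is only expectation, and a sceptic accepts none of it untested.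

The forecaster reasoned that the ring would act as an electron-poor diene across C5 and C11. It mistook C1 for the nucleophilic end of the alkene, though the ester on C9 makes C1 the electrophilic end. On that mistaken premise, the forecaster thought that C9, the more substituted end, would be the less nucleophilic one. From this one would expect C11-C1 to form ahead of C5-C9, with the bond to C9 trailing. The forecaster argued that the two nitrogens next to C5 would lower the barrier against benzene-like rings. The forecaster judged that the transition state should be central. A single saddle with no intermediate was expected, and the forecaster concluded that the path would run in one stage. Each of these claims would need a number before anyone should believe it.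

Terms come next. Energies are given in electronic energy at B3LYP-D3(BJ)/def2-SVP in the gas phase, unless something else is named, and a barrier is counted from the complex of the two partners. Charges are IAO charges and bond orders are Wiberg bond orders in the IAO basis.

Where do C11 and C1 stand on the climb, and C5 and C9? At 24% of the stretch of the path in which the bonds change the electronic energy at B3LYP-D3(BJ)/def2-SVP in the gas phase is 15.8 kcal/mol above the complex of the two partners, with C11-C1 at 2.38 Å (bond order 0.14), C5-C9 at 2.50 Å (0.10).

Where exactly is the saddle? The transition state lies at 53% of the stretch of the path in which the bonds change. As to position, the blind forecast that the transition state would be central holds: judged by how far the bond changes have come at the transition state, 43% on average (under 40% early, over 60% late), the transition state is central; the per cent of the stretch says where it lies on the way, which is another measure.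

How high is that saddle? The calculation returns a barrier in electronic energy above the complex of the two partners at ωB97M-V/def2-TZVP//B3LYP-D3(BJ)/def2-SVP in the gas phase that comes to 23.7 kcal/mol. Beside it stands a barrier in electronic energy above the complex of the two partners at B3LYP-D3(BJ)/def2-SVP in the gas phase that comes to 22.4 kcal/mol. The blind forecast of 24.0 kcal/mol for the barrier in electronic energy above the complex of the two partners at B3LYP-D3(BJ)/def2-SVP in the gas phase lies 1.6 kcal/mol over the calculated value and counts as a hit.

Do C11-C1 and C5-C9 change together or one after the other? C11-C1 reaches half of its change at 54% of the stretch of the path in which the bonds change, and C5-C9 reaches half of its change at 63% of that stretch. Concerning the sequence, the blind forecast that C11-C1 would change before C5-C9 along the path has the numbers leaning in its favour: they put C11-C1 ahead, though not by enough on every measure for a firm call.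

What remains of the distances C11-C1 and C5-C9 past the saddle? At 73% of the stretch of the path in which the bonds change the electronic energy at B3LYP-D3(BJ)/def2-SVP in the gas phase is 16.1 kcal/mol above the complex of the two partners, with C11-C1 at 1.79 Å (bond order 0.75), C5-C9 at 2.05 Å (0.57).

The point at 73% of that stretch is not the path's end: its energy stands 21.5 kcal/mol above the minimum at the product end of the path. The calculation reports a reaction energy in electronic energy between the minima at the two ends of the path at B3LYP-D3(BJ)/def2-SVP in the gas phase that comes to -5.4 kcal/mol.

How many stages does the path have? The blind forecast that the path would run in one stage holds: the path has a single stage. For steps of this kind the more reliable ωB97M-V/def2-TZVP puts the reaction energy about 6 kcal/mol lower than B3LYP-D3(BJ)/def2-SVP does, which would make it about -11 kcal/mol for this step.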